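`Br[C:1]([CH:7]=[CH2:3])=[CH2:2].O=C/[CH:9]=[CH:4]/C(F)(F)F`

Before any barrier is quoted, ask which atoms take part. Six carbons carry the whole change: C1, C2, C3 and C7 of the diene `C=CC(=C)Br`, and C9 and C4 of the aldehyde `O=C/C=C/C(F)(F)F`. At the saddle point these reacting atoms form a ring of six atoms, with the diene s-cis and the approach endo.

What has to happen inside that ring can be read from the labelled equation `Br[C:1]([CH:7]=[CH2:3])=[CH2:2].O=C/[CH:9]=[CH:4]/C(F)(F)F>>O=C[C@H:9]1[CH2:3][CH:7]=[C:1](Br)[CH2:2][C@@H:4]1C(F)(F)F`. C3-C9 forms and C2-C4 forms, each joining a methylene end of the diene to one carbon of the alkene. C3-C7 drops to a single bond, and C1-C2 drops to a single bond. C7-C1 rises to a double bond, with the bromine still on C1. C9-C4 drops to a single bond, C9 keeping the aldehyde group and C4 the trifluoromethyl group. The product `O=C[C@H]1CC=C(Br)C[C@@H]1C(F)(F)F` is a cyclohexene.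

So the bookkeeping is plain. What is open is the height of the saddle point, and a height means nothing until its terms are fixed. From which zero is it counted, in which kind of energy, and where were the structures optimised? In what comes next, barriers are counted from the separated molecules; unless something else is named they are given in electronic energy, in the gas phase, at B3LYP-D3(BJ)/def2-SVP.

How high is the climb where the geometries were found? The optimised structures yield a 6.6 kcal/mol barrier in electronic energy above the separated molecules at B3LYP-D3(BJ)/def2-SVP in the gas phase.

Is that number the same once the energy is evaluated again on those structures by another method? Keeping the name of the method and exchanging the basis set, the calculation finds an 11.8 kcal/mol barrier in electronic energy above the separated molecules at B3LYP-D3(BJ)/def2-TZVP//B3LYP-D3(BJ)/def2-SVP in the gas phase. What does the next method say? Its single points come to a 14.4 kcal/mol barrier in electronic energy above the separated molecules at ωB97M-V/def2-TZVP//B3LYP-D3(BJ)/def2-SVP in the gas phase. And the remaining one? There the result is a 15.5 kcal/mol barrier in electronic energy above the separated molecules at ωB97X-D/def2-TZVP//B3LYP-D3(BJ)/def2-SVP in the gas phase.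

The same doubt applies to the energy of the whole step, which needs its own answers. For the home structures the computed value is a -50.8 kcal/mol reaction energy in electronic energy between the separate, relaxed molecules of the two sides at B3LYP-D3(BJ)/def2-SVP in the gas phase. Then, in the same order, come a -40.8 kcal/mol reaction energy in electronic energy between the separate, relaxed molecules of the two sides at B3LYP-D3(BJ)/def2-TZVP//B3LYP-D3(BJ)/def2-SVP in the gas phase and a -50.7 kcal/mol reaction energy in electronic energy between the separate, relaxed molecules of the two sides at ωB97M-V/def2-TZVP//B3LYP-D3(BJ)/def2-SVP in the gas phase. The set closes with a -49.5 kcal/mol reaction energy in electronic energy between the separate, relaxed molecules of the two sides at ωB97X-D/def2-TZVP//B3LYP-D3(BJ)/def2-SVP in the gas phase.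

How far does each barrier stand from the one at the geometry's own level? In electronic energy in the gas phase, the change from B3LYP-D3(BJ)/def2-SVP to B3LYP-D3(BJ)/def2-TZVP//B3LYP-D3(BJ)/def2-SVP raises the barrier, counted from the separated molecules, by 5.2 kcal/mol. In electronic energy in the gas phase, the change from B3LYP-D3(BJ)/def2-SVP to ωB97M-V/def2-TZVP//B3LYP-D3(BJ)/def2-SVP raises the barrier, counted from the separated molecules, by 7.8 kcal/mol. In electronic energy in the gas phase, the change from B3LYP-D3(BJ)/def2-SVP to ωB97X-D/def2-TZVP//B3LYP-D3(BJ)/def2-SVP raises the barrier, counted from the separated molecules, by 8.9 kcal/mol.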